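`C[B:9](C)[CH2:3]/[CH:4]=[CH:1]\c1ccccc1`

Start with what you can read off the drawing. Boron B9 carries two methyl groups and is bonded to the methylene carbon C3. C3 is joined to C4, C4 is double-bonded to C1, and C1 carries a phenyl ring, so the phenyl group stands at the other end of the allyl chain from boron. Here is the step: `C[B:9](C)[CH2:3]/[CH:4]=[CH:1]\c1ccccc1>>C[B:9](C)[C@H:1](c1ccccc1)[CH:4]=[CH2:3]`. As drawn, from left to right, this step is a 1,3-borotropic shift of an allylboron compound. What has to change? B9-C1 forms and B9-C3 breaks, C3-C4 rises to a double bond and C4-C1 drops to a single bond.

How hard should that be? The forecaster pictured boron bridging C3 and C1 in a compact cyclic arrangement. It reasoned that the empty p orbital on boron would interact with the allyl pi system throughout. It assumed that no charge separation would develop, and it judged the shift to be easy.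

And the energy of the product? The forecaster reasoned that the reactant would gain from conjugation between C4-C1 and the phenyl ring. It expected the terminal double bond of the product to lack that conjugation. It mistakenly thought that boron on a benzylic carbon would have a slightly stronger bond, though a benzylic bond is in fact weaker. It concluded that the lost conjugation should outweigh this supposed gain, so the product should lie above the reactant.

Now to the saddle point. The level is ωB97M-V/def2-TZVP//B3LYP-D3(BJ)/def2-SVP in the gas phase and the energies are given in electronic energy, unless something else is named; a barrier is counted from the reactant at its lowest located minimum. The saddle point then stands at a barrier of 13.9 kcal/mol in electronic energy above the reactant at its lowest located minimum at ωB97M-V/def2-TZVP//B3LYP-D3(BJ)/def2-SVP in the gas phase. The blind forecast of 12.0 kcal/mol for the barrier in electronic energy above the reactant at its lowest located minimum at ωB97M-V/def2-TZVP//B3LYP-D3(BJ)/def2-SVP in the gas phase was 1.9 kcal/mol too low, which counts as a hit.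

What happens as you move on to other kinds of energy? Zero-point energy comes next, and the calculation arrives at a barrier of 14.9 kcal/mol in electronic energy with zero-point energy above the reactant at its lowest located minimum at ωB97M-V/def2-TZVP//B3LYP-D3(BJ)/def2-SVP in the gas phase. With enthalpy you have a barrier of 14.0 kcal/mol in enthalpy above the reactant at its lowest located minimum at ωB97M-V/def2-TZVP//B3LYP-D3(BJ)/def2-SVP in the gas phase. Free energy is the next kind, and its harmonic form brings a barrier of 17.9 kcal/mol in free energy (harmonic, 1 atm) above the reactant at its lowest located minimum at ωB97M-V/def2-TZVP//B3LYP-D3(BJ)/def2-SVP in the gas phase. The low modes can be treated after Grimme, which gives a barrier of 16.5 kcal/mol in free energy (low modes after Grimme, 1 atm) above the reactant at its lowest located minimum at ωB97M-V/def2-TZVP//B3LYP-D3(BJ)/def2-SVP in the gas phase.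

What about the standard state? A standard state is the reference concentration of the dissolved species to which a free energy is referred. On the molar scale you find a barrier of 17.9 kcal/mol in free energy (harmonic, 1 M) above the reactant at its lowest located minimum at ωB97M-V/def2-TZVP//B3LYP-D3(BJ)/def2-SVP in the gas phase. Its partner with the Grimme treatment is a barrier of 16.5 kcal/mol in free energy (low modes after Grimme, 1 M) above the reactant at its lowest located minimum at ωB97M-V/def2-TZVP//B3LYP-D3(BJ)/def2-SVP in the gas phase.

From where do you count? The minimum at the reactant end of the path is a starting point of its own, and back in electronic energy the climb from it comes out as a barrier of 13.1 kcal/mol in electronic energy above the minimum at the reactant end of the path at ωB97M-V/def2-TZVP//B3LYP-D3(BJ)/def2-SVP in the gas phase.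

Where does the step lead? The path ends with a 3.5 kcal/mol reaction energy in electronic energy between the minima at the two ends of the path at ωB97M-V/def2-TZVP//B3LYP-D3(BJ)/def2-SVP in the gas phase. The same path has a 5.0 kcal/mol reaction energy in electronic energy between the minima at the two ends of the path at B3LYP-D3(BJ)/def2-SVP in the gas phase. The two sides have a 3.0 kcal/mol reaction energy in electronic energy between the separate, relaxed molecules of the two sides at ωB97M-V/def2-TZVP//B3LYP-D3(BJ)/def2-SVP in the gas phase. The blind forecast of 3.0 kcal/mol for the reaction energy in electronic energy between the separate, relaxed molecules of the two sides at ωB97M-V/def2-TZVP//B3LYP-D3(BJ)/def2-SVP in the gas phase was exactly right, which counts as a hit.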